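I write the reaction down and read it: `c1cccc2cccc(c21)/[CH:1]=[CH:7]/[C:8](=O)N1CCN(C1=O)C(C(C)(C)C)=O.C[S-:4]>>N1(C(=O)N(/[C:8]([O-])=[CH:7]\[C@@H:1]([S:4]C)c2cccc3c2cccc3)CC1)C(=O)C(C)(C)C`. The forecaster had the structures, the changing bonds, the method and the questions, but no number. The forecaster thought of a soft sulfur anion attacking C1, with charge pushed through C7 onto the carbonyl at C8 to give an enolate. The reaction is a conjugate addition of a thiolate to an unsaturated carbonyl compound.

Now I read the drawing for myself. The substrate carries a naphthyl group on C1. C7 joins C1 to C8, and C8 sits on a ring nitrogen. That ring has five atoms, and a pivaloyl group stands on its other nitrogen. The methanethiolate brings S4, with the negative charge drawn on it. In the product, C1-S4 forms. C7-C1 becomes single. C8-C7 rises to a double bond. The C=O at C8 drops to a single bond, and the formal charge is drawn on that oxygen. I fix that and move on to the energy.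

The forecaster reasoned that a bare charge in the gas phase should face a reduced intrinsic barrier. It reasoned that the ring carbonyl and the pivaloyl group should draw density away and help disperse the negative charge. The forecaster expected this to make the transition state accessible. Against that, it thought the naphthyl conjugation would be lost as C1 pyramidalised. The forecaster argued that a fairly stabilised thiolate should give an addition only mildly downhill. The forecaster judged that the activation should still leave a real barrier. It reasoned that sulfur bonds should be long and that the transition state should be somewhat early to central. The forecaster concluded that C1-S4 at the saddle should stay well beyond its formed length.

I turn to the calculation.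

The origin of both geometries and energies is a neural network potential, OrbMol v2. The potential stands in for ωB97M-V/def2-TZVPD. A small network taught on related steps at the potential's target DFT level corrected geometries and energies alike. Energies are gas-phase electronic energy, counted from the two partners' complex.

I ask how high the step stands. The calculation arrives at a barrier that comes to 10.0 kcal/mol. The blind guess of 6.0 kcal/mol for the barrier lies 4.0 kcal/mol under the calculated value. I ask next how the two sides compare in energy. Here I have a 0.2 kcal/mol reaction energy from the first minimum to the last. The start is one located arrangement of the partners, in one conformer, which need not be the lowest.

I commit to the bonds now. GFN2-xTB yielded both the charges and the Wiberg bond orders. The saddle point shows a C1-S4 bond order of 0.29 in the transition structure, a C7-C1 bond order of 1.52 and a C8-C7 bond order of 1.21.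

Then the two partners. The substrate has taken up electron density at the saddle point, and the methanethiolate has given up electron density at the saddle point.

One distance remains. In the optimised structures I find a C1-S4 separation of 1.87 Å at the path's end, and C1-S4 measuring 2.61 Å at the transition state. The forecast of 2.45 Å for C1-S4 is 0.16 Å shorter than the calculated value. The saddle point lies below the separated partners.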